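The first thought comes as soon as the step stands on the board: `Cl[c:6]1o[cH:2][cH:3][cH:9]1.FC[CH:4]=[O:7]>>FC[C@H:4]1[C@@H:2]2O[C@@:6](Cl)([CH:9]=[CH:3]2)[O:7]1`. The forecaster thought that the ring would act as the four-atom component, and that the aldehyde carbon-oxygen double bond would be the two-atom component.

As drawn, from left to right, this step is a hetero-Diels-Alder reaction of a diene with a heterodienophile. Partner A is `Cl[c:6]1[cH:9][cH:3][cH:2]o1`, which bears C2, C3, C6 and C9, and partner B is `[O:7]=[CH:4]CF`, which bears C4 and O7.

Let us read the drawing with care before we go on. C6 carries the chlorine and C2 carries a hydrogen, and both are joined to the ring oxygen. C4 is the aldehyde carbon, and it carries the fluoromethyl group. Two bonds form, C2-C4 and C6-O7. In the ring, C3-C9 rises to a double bond, while C2-C3 and C9-C6 each drop to a single bond. C4-O7 drops to a single bond as well. In the drawn product, C6 bears the chlorine, the bridging oxygen and O7.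

Now back to the forecaster, who went on from the substituents. The forecaster reasoned that C4 would be the electrophilic end, helped by the inductive pull of the fluoromethyl group. The forecaster reasoned that the chlorine would push nucleophilic character toward C2, while C6 could still accept the oxygen. From that, C2-C4 should be the shorter contact at the transition state, and C6-O7 should still be long. The ring should pay for giving up its stabilisation, and an aldehyde should be a poor two-atom component. The forecaster concluded that both costs would weigh on the barrier. The step should be close to thermoneutral or mildly uphill, so the transition state should be central.

Now we open the calculation and take the two new bonds in turn. The optimised transition state has C2-C4 measuring 1.84 Å at the transition state, and the forecast of 2.05 Å for C2-C4 is 0.21 Å longer than the calculated value. For scale, the path ends with C2-C4 measuring 1.57 Å at the product end of the path.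

Turning to the carbon-oxygen contact, the same structure has C6-O7 measuring 2.04 Å at the transition state, and the forecast of 2.45 Å for C6-O7 is 0.41 Å longer than the calculated value. Its path ends with C6-O7 measuring 1.44 Å at the product end of the path.

Lengths alone give us no measure of bonding, so we need a second scale on the board. Charges are IAO charges and bond orders are Wiberg bond orders in the IAO basis, at B3LYP-D3(BJ)/def2-SVP. In the calculation we find a C2-C4 bond order of 0.61 at the transition state and a C6-O7 bond order of 0.33. C2-C4 has covered 64% of the way to its product bond order, and C6-O7 has covered 37% of the way to its product bond order. On average the two forming bonds stand at 50% of their change in bond order. The blind forecast that the transition state would be central holds: the transition state is central.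

What is happening in the bonds that stay? Inside the ring we read a C3-C9 bond order of 1.62 at the transition state, a C2-C3 bond order of 1.18 and a C9-C6 bond order of 1.21. The aldehyde bond stands at a C4-O7 bond order of 1.33.

Where does the charge go? Partner A has given up 0.31 e of charge at the transition state, and partner B has taken up 0.31 e of charge at the transition state. Atom by atom, the carbon that takes the aldehyde oxygen shows a charge of 0.14 e on C6 at the reactant end of the path and a charge of 0.27 e on C6 at the transition state. The aldehyde oxygen itself shows a charge of -0.37 e on O7 at the reactant end of the path and a charge of -0.50 e on O7 at the transition state. The aldehyde carbon shows a charge of 0.25 e on C4 at the reactant end of the path and a charge of 0.12 e on C4 at the transition state. On the orbital side of the board, the gap from the HOMO of partner B to the LUMO of partner A at B3LYP-D3(BJ)/def2-SVP, 7.4 eV, is larger than the gap from the HOMO of partner A to the LUMO of partner B at B3LYP-D3(BJ)/def2-SVP, 5.0 eV.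

That leaves the energies, and we fix our convention first. Unless something else is named, barriers are counted from the separated molecules and given in electronic energy, in the gas phase, at ωB97M-V/def2-TZVP//B3LYP-D3(BJ)/def2-SVP. For the overall balance of the step we write down a reaction energy of -2.9 kcal/mol in electronic energy between the separate, relaxed molecules of the two sides at ωB97M-V/def2-TZVP//B3LYP-D3(BJ)/def2-SVP in the gas phase.

What does it cost to bring the two molecules into shape? The electronic distortion energy of partner A at B3LYP-D3(BJ)/def2-SVP in the gas phase, 28.3 kcal/mol, is larger than that of partner B, 20.0 kcal/mol. Against that stands an electronic interaction energy of -30.5 kcal/mol between the two distorted partners at the transition state at B3LYP-D3(BJ)/def2-SVP in the gas phase.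

Now the climb itself. First comes a barrier of 17.9 kcal/mol in electronic energy above the separated molecules at B3LYP-D3(BJ)/def2-SVP in the gas phase. Our reference value is a barrier of 20.1 kcal/mol in electronic energy above the separated molecules at ωB97M-V/def2-TZVP//B3LYP-D3(BJ)/def2-SVP in the gas phase. The blind forecast of 27.0 kcal/mol for the barrier in electronic energy above the separated molecules at ωB97M-V/def2-TZVP//B3LYP-D3(BJ)/def2-SVP in the gas phase lies 6.9 kcal/mol over the calculated value.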